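`O=[C:2]1[CH2:5]/[C:6](=C/c2ccoc2)[O:3]1>>O=[C:2]=[O:3].C(c1ccoc1)=[C:6]=[CH2:5]`

`O=[C:2]1[CH2:5]/[C:6](=C/OC(F)(F)F)[O:3]1>>O=[C:2]=[O:3].FC(F)(F)OC=[C:6]=[CH2:5]`

As drawn, from left to right, either reaction is a loss of carbon dioxide from a 4-alkylidene beta-lactone to an allene.

The single change between the two structures is the group on the alkene carbon outside the ring: the 3-furyl member carries a furan ring there, attached through a ring carbon, and the trifluoromethoxy member carries an oxygen bonded to a carbon with three fluorines. Apart from that group, the two reactants are alike. Each is built on a four-membered ring of three carbons and one oxygen. In that ring, C2 is the carbonyl carbon, O3 the ring oxygen, C5 a methylene carbon, and C6 the carbon holding the double bond to the outer alkene carbon. In both members, C5-C2 and O3-C6 break. C5-C6 rises to a double bond, and C2-O3 rises to a double bond. The changed group sits next to C6, on the outer alkene carbon, an atom with no bond that breaks. C2 departs with O3 and the carbonyl oxygen as carbon dioxide, the same product in both members. The other product is an allene, with C5 as its methylene end, C6 in the middle, and the changed group on the far end.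

Every barrier below is computed at B3LYP-D3(BJ)/def2-SVP in the gas phase; both kinds of energy rest on the geometries computed at B3LYP-D3(BJ)/def2-SVP, and the harmonic frequencies are computed there too; which barrier is the lower is said only for gaps over 1.0 kcal/mol; both members' barriers are counted from the reactant at its lowest located minimum; for the free energies every molecule counts as an ideal gas at 1 atm and 298.15 K.

In electronic energy the barrier is 47.2 kcal/mol for the 3-furyl member and 54.5 kcal/mol for the trifluoromethoxy member; the 3-furyl member's is the lower by 7.3 kcal/mol.

The 3-furyl member comes to a barrier of 43.4 kcal/mol in free energy, the trifluoromethoxy member to one of 50.7 kcal/mol: the two lie 7.3 kcal/mol apart, and the 3-furyl member has the lower barrier.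

From electronic energy to free energy the 3-furyl member's barrier moves by -3.8 kcal/mol and the trifluoromethoxy member's by -3.8 kcal/mol: taken as the trifluoromethoxy member's barrier less the 3-furyl member's, the gap is +7.3 kcal/mol before the change and after, the same to the tenth.

Over 59 counted pairs, made of 50 reactions of this class, the sizes of the moves have these medians: 4.0 kcal/mol for a barrier, 0.6 kcal/mol for a gap; for eight of ten gaps the move is 0.8 kcal/mol or less; counted over the 42 pairs whose gap is called in electronic energy: the same order in free energy in 38, the other order in none, too close to call in 4; this pair is one of those counted.

For a further pair of this class, the gap in free energy is estimated as the gap in electronic energy, plus or minus 0.8 kcal/mol in eight cases of ten; a single barrier is another matter: its median move, 4.0 kcal/mol, is at least twice the gap's, 0.6 kcal/mol; how true the harmonic treatment is lies outside these numbers.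

Here the gap moves by 0.0 kcal/mol, which is within the allowance of 0.8 kcal/mol; the pair's order holds: the 3-furyl member has the lower barrier in electronic energy and in free energy.

How often such an estimate holds was counted on some computed cases of the class; for further cases it may hold less often.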